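Groups at the reacting atoms, as drawn in `CC(=O)OC[C:4](=[CH2:1])[CH2:6][N:7]=[N+:2]=[N-:9]>>CC(=O)OC[C:4]([CH2:1][N:9]=[N+:2]=[N-:7])=[CH2:6]`: C4 carries a methylene joined through oxygen to an acetyl group, C1 is the bare methylene end of the double bond, and C6 is a methylene bearing the azide through N7. As drawn, from left to right, this step is a [3,3]-sigmatropic shift of an allylic azide (Winstein rearrangement). The molecules on the two sides of this step are the same, though atoms have changed places: the step is degenerate. The reacting atoms of the reactant form an open chain: C1, C4, C6, N7, N2, N9, with C1 double-bonded to C4 and N9 at the free end of the azide. The bond N9-C1 forms between the two ends of that chain. N7-C6 breaks in the middle of it. C6-C4 rises to a double bond, and C4-C1 drops to a single bond. In the reactant, N7 is the azide nitrogen on carbon, N2 holds the formal plus charge and N9 holds the formal minus charge. In the product, N9 is the azide nitrogen on carbon, bonded to C1, and the formal minus charge stands on N7, now at the free end. C6 is the bare methylene end of the new double bond. Every barrier is taken from the reactant at its lowest located minimum; the level is B3LYP-D3(BJ)/def2-SVP throughout, and the kind of energy is electronic; the geometries are those optimised in the gas phase, and a solvent model enters by single-point energies on them. For this step a barrier of 25.3 kcal/mol in the gas phase stands beside one of 24.5 kcal/mol in a conductor-like polarizable continuum model of toluene, a shift of -0.8 kcal/mol with the change of medium. With 140 steps of this class counted, the median shift of the barrier is -0.9 kcal/mol; eight of ten lie between -1.4 kcal/mol and -0.4 kcal/mol; this step, itself counted, lies within that span. As for a further step of this class, the barrier in the conductor-like model of toluene is estimated as the one in the gas phase less 0.9 kcal/mol; the margin on that is 0.5 kcal/mol (so far does the span reach from its median); that margin is on the change of medium alone; with 0.5 kcal/mol of margin on 0.9 kcal/mol, eight cases of ten share the sign of the shift, while its size runs from -1.4 kcal/mol to -0.4 kcal/mol. On the present step 25.3 kcal/mol less 0.9 kcal/mol comes out at 24.4 kcal/mol, and the calculation in the conductor-like model of toluene has 24.5 kcal/mol, so that 0.1 kcal/mol lies between the two, inside the margin; the barrier in the gas phase, left as it is, lies 0.8 kcal/mol from the value computed in the conductor-like model of toluene.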